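Which bonds are made and which are lost in the step `C[c:9]1oc(=O)[cH:4][cH:3][cH:8]1.OC[C:5]#[CH:2]>>C[C@@:9]12OC(=O)[C@@H:4]([CH:3]=[CH:8]1)[C:5](CO)=[CH:2]2`, and where does this step stand in its class?

As drawn, from left to right, this step is a Diels-Alder reaction of a 2-pyrone with an alkyne.

Two bonds form, C4-C5 and C9-C2, and no bond breaks. The left side holds two molecules. One is the pyrone, a ring of five carbons and one oxygen, with a carbonyl group in the ring. In this molecule C9 carries a methyl group and is bonded to the ring oxygen, while C4 carries one hydrogen and is bonded to the carbonyl carbon. The other molecule is propargyl alcohol, an alkyne whose end carbon C2 carries one hydrogen and whose inner carbon C5 carries the hydroxymethyl group. The right side holds one molecule, a bicyclic lactone. C8-C9 and C4-C3 each drop to a single bond, C3-C8 rises to a double bond, and C5-C2, a triple bond on the left, is a double bond on the right. C4 and C9 are the bridgeheads, and three bridges of two atoms each join them: C3 and C8, C5 and C2, and the carbonyl carbon with the ring oxygen.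

Electronic energies in the gas phase are used throughout; a reaction energy is the difference between the separate, relaxed molecules of the two sides; both levels are run on one set of geometries, from B3LYP-D3(BJ)/def2-SVP.

At B3LYP/def2-SVP this step's reaction energy is -29.0 kcal/mol; at B3LYP-D3(BJ)/def2-SVP it is -37.6 kcal/mol, a shift of -8.6 kcal/mol.

In this class, with 389 steps counted, the same change of level shifts the reaction energy by -9.0 kcal/mol in the median, by -10.6 kcal/mol to -7.8 kcal/mol in eight of ten; this step, one of those counted, lies inside that span.

Given a further step of the class, the reaction energy at B3LYP-D3(BJ)/def2-SVP is estimated as the one at B3LYP/def2-SVP less 9.0 kcal/mol, give or take 1.6 kcal/mol, as far as that span reaches from the median; such a margin covers the move from one level to the other and says nothing of the error left at the second.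

Applied to this step, the rule turns -29.0 kcal/mol into -38.0 kcal/mol (less 9.0 kcal/mol); at B3LYP-D3(BJ)/def2-SVP the calculation gives -37.6 kcal/mol; the two values lie 0.4 kcal/mol apart, inside the margin.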